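`C=[C:4]=[N:3]/[CH:9]=[CH:7]/N`

The ring in which the bonds change holds four atoms at the saddle point, C4, N3, C9 and C7, in the reaction `C=[C:4]=[N:3]/[CH:9]=[CH:7]/N>>C=[C:4]1[N:3]=[CH:9][CH:7]1N`. In this step, as in every member of its class, a carbon-carbon bond forms, a carbon-nitrogen single bond becomes a double bond, a carbon-carbon double bond becomes a single bond and a carbon-nitrogen double bond becomes a single bond; the members are steps that start from one molecule, all from a public data set and recomputed here. For the class it counts which bonds change and which of them share an atom, nothing else in the molecule; no member has more than 10 non-hydrogen atoms.

The reactant is an open chain of six non-hydrogen atoms: a terminal methylene group is double-bonded to C4, C4 is double-bonded to N3, N3 is singly bonded to C9, C9 is double-bonded to C7, and C7 carries an amino group. C4 and N3 bear no hydrogen, while C9 and C7 each bear one. The new bond C7-C4 joins the two ends of the stretch of four atoms from C4 through N3 and C9 to C7. C9-C7 drops to a single bond, C9-N3 rises to a double bond, and N3-C4 drops to a single bond. What is new in the product is a four-membered ring, closed by C7-C4: C4 now bears the methylene group outside the ring, and C7 bears the amino group, one hydrogen and two ring bonds.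

B3LYP-D3(BJ)/def2-SVP, gas phase, for energies, geometries and harmonic frequencies alike; in this class one molecule passes through the saddle point, and both barriers count from the minimum at the reactant end of the path. Zero-point energy is what a molecule's vibrations keep at absolute zero; a barrier takes in its change from starting point to saddle point. With zero-point energy the barrier of this step reads 34.5 kcal/mol, in electronic energy 34.9 kcal/mol: they differ by the correction, -0.4 kcal/mol. The class is counted over 190 steps: their median correction is -0.9 kcal/mol, and four in five of them fall between -1.7 kcal/mol and -0.4 kcal/mol; the step told here lies at the upper end of that range. A margin of 0.8 kcal/mol around the electronic barrier less 0.9 kcal/mol took in at least four in five of these steps: keep it for a further step. Checked on this step itself: 34.0 kcal/mol from the rule, 34.5 kcal/mol from the calculation, a distance of 0.5 kcal/mol, inside the margin.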